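Which atoms of these two molecules react, what becomes of each of them, and how high is the barrier of the step?

Start with the groups on the drawing: `C[c:9]1[n:3][cH:4][cH:8][n:2][n:7]1.CC(=O)N[CH:5]=[CH2:1]>>CC(=O)N[C@@H:5]1[C@H:8]2[CH:4]=[N:3][C@:9](C)([N:7]=[N:2]2)[CH2:1]1`. The step drawn here, read from left to right, is a Diels-Alder reaction of an azine with an alkene.

The azine is a six-membered ring of three carbons and three nitrogens, and N7 and N2 are neighbours in it. C9 carries a methyl group and stands between N7 and N3. C4 and C8 each carry one hydrogen; C4 is bonded to N3, and C8 is bonded to N2. C9 and C8 stand opposite each other across the ring, and these are the two ring atoms that react. The alkene is an acetamide whose nitrogen carries a vinyl group. C5 is the alkene carbon bonded to that amide nitrogen, and it bears one hydrogen. C1 is the methylene end, with two hydrogens.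

Two bonds form. C9-C1 joins the methyl-bearing ring carbon to the methylene end, and C8-C5 joins the ring carbon beside N2 to the carbon that holds the amide nitrogen. C1-C5 drops to a single bond. Within the azine, C9-N7, N2-C8, C9-N3 and C4-C8 each drop to a single bond, while N7-N2 and N3-C4 each rise to a double bond.

The product is bicyclic: C9 and C8 are bridgeheads, joined by three bridges of two atoms each, and the new one is C1-C5. C9 bears the methyl group, C8 its hydrogen, and C5 the amide nitrogen and one hydrogen.

On geometries from B3LYP-D3(BJ)/def2-SVP throughout: electronic energies in the gas phase, with barriers from the separated molecules. Between M06-2X/def2-TZVP and ωB97M-V/def2-TZVP this step's barrier moves by -0.1 kcal/mol: from 18.6 kcal/mol to 18.5 kcal/mol. Of its class 221 steps are computed alike: for them that move has a median of +0.3 kcal/mol, and eight of ten lie between -0.1 kcal/mol and +0.6 kcal/mol: this step lies at the lower edge of that span. Between M06-2X/def2-TZVP and ωB97M-V/def2-TZVP the class's median move is small, +0.3 kcal/mol: on a next step of this class computed alike it is the allowance that counts: 0.4 kcal/mol around the barrier at M06-2X/def2-TZVP with the median added, as in eight of ten or more of these steps. This step's own sum, 18.9 kcal/mol, misses its barrier at ωB97M-V/def2-TZVP by 0.4 kcal/mol: within the allowance.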